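You asked which bonds change in this step: `CC(=O)NC[C@H]1CN(c2ccc([C:5](C)=[O:4])c(C)c2)C(=O)O1.[MnH:3]<-1<-2(<-[C-]#[O+])(<-[C-]#[O+])<-[P:1](C)(C)CC[NH:6]2CC[P:8]1(C)C>>CC(=O)NC[C@H]1CN(c2ccc([C@@H:5](C)[O-:4])c(C)c2)C(=O)O1.[Mn+:3]<-1<-2(<-[C-]#[O+])(<-[P:1](C)(CC[NH:6]1CC[P:8]2(C)C)C)<-[C-]#[O+]`. As the drawing has it, C5-H3 forms while Mn3-H3 breaks. As drawn, the step is a hydride transfer from manganese to a carbonyl carbon, which gives an ion pair. Arrows in the drawing mark ligands that give both electrons of the bond. The source of the energies and structures is OrbMol v2 (a neural network potential). In the starting complex Mn3 holds two carbon monoxide ligands and an amine pincer with two dimethylphosphino arms. Mn3 also carries the hydride H3, the atom to follow here. The two molecules lie together as one complex at the start. This is one step of the cycle, from a complex taken as formed. The partner is an aryl methyl ketone: C5 bears O4 and a methyl group, and its benzene ring carries a further methyl group beside the acyl carbon and, para to that carbon, the nitrogen of a five-membered cyclic carbamate.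

The forecaster saw the drawing, the kind of step, the method and a note on the starting form, and no number. The forecaster judged the hydride strongly pushed, with the electron-rich phosphine arms and the amine donor making H3 hydridic, although the carbon monoxide ligands drew away some of this density. It reasoned that the small arms left the hydride open to the ketone, and that H6 on N6 would hydrogen-bond to O4 as C5 accepted H3, giving the main stabilisation of the developing alkoxide. It took the ketone for a modest acceptor, as the ring nitrogen para to the acyl group lowered the electrophilicity of C5, and it expected the ortho methyl to hinder approach while twisting the carbonyl in a way that might partly activate it. It judged charge separation with nothing around the pair costly, and it expected an uphill step even with the alkoxide held by H6 and drawn to the cationic metal fragment. From that uphill step it reasoned that the saddle point came somewhat late, with a barrier of middling height and little further rise in energy once the hydride had mostly left.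

Turn now to what the calculation found. C5-H3 stands at 1.63 Å at the saddle point, and Mn3-H3 stands at 1.70 Å in the transition structure. The guess of 1.52 Å for C5-H3 in the transition structure proved 0.11 Å too short, and the forecast of 1.80 Å for Mn3-H3 in the transition state turned out 0.10 Å too long. At the saddle point O4···H6 reads 1.83 Å, and at the saddle point N6-H6 measures 1.03 Å. O4-C5 measures 1.25 Å at the saddle point. Mn3-N6 is 2.15 Å in the transition structure, and at the transition state Mn3-P1 comes to 2.26 Å. At the transition state Mn3-P8 is 2.27 Å. No bond lengths are given for the start and the end, as too few were checked. At the end H3 still bridges to Mn3, though the drawing shows no bond. H6 stays on N6, and at the end it holds O4 in an ion pair, and its own move was not followed. All three points were calculated with paired spins, as a singlet. OrbMol v2 aims to copy ωB97M-V/def2-TZVPD, and a small network taught at that level on similar steps corrected the electronic energies. Zero-point energy is missing from the electronic energies, and a hydrogen moves in this step. The scale is gas-phase electronic energy, from the first minimum. The step takes a climb of 8.8 kcal/mol to the saddle point. The barrier is counted from one conformer and arrangement of the partners, and a lower one may exist. The forecast of 14.0 kcal/mol for the barrier was 5.2 kcal/mol too high. The end lies 4.0 kcal/mol above the start, which leaves 4.8 kcal/mol for the reverse step. On the end minus the start the forecaster named 8.0 kcal/mol, which is 4.0 kcal/mol too high.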